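`CC(=O)OC[C:6]1([S@:8](C)=[O:7])CC[CH2:4]1`

Notes to self on the sulfoxide on the four-membered ring.

Start with the drawn molecule. C6 is a carbon of a four-membered carbon ring and carries two substituents: a methyl sulfinyl group, joined through S8, with O7 on the sulfur, and an ester arm, a methylene bound to the oxygen of an acetate. Next to C6 in the ring sits C4, a methylene carbon, and H4 is one of its hydrogens. The sulfinyl oxygen and that hydrogen therefore belong to substituents of neighbouring ring atoms.

The reaction as drawn: `CC(=O)OC[C:6]1([S@:8](C)=[O:7])CC[CH2:4]1>>CC(=O)OC[C:6]1=[CH:4]CC1.C[S:8][OH:7]`

Reading across the arrow, C6-S8 breaks, H4-C4 breaks and H4-O7 forms. C4-C6 rises to a double bond, and S8-O7 drops to a single bond. The ring stays four-membered and keeps the ester arm on C6, while the sulfur leaves in a small molecule with its methyl group and an oxygen that now holds H4.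

As drawn, from left to right, this step is a sulfoxide syn elimination.

The saddle point and the minima on both sides were optimised at B3LYP-D3(BJ)/def2-SVP in the gas phase, and every other level here is a single point on those geometries. What stays open: how far does the barrier differ from level to level, and in which direction for each? What happens to the reaction energy across the same levels?

Convention for these notes: unless the sentence names something else, read every energy as electronic energy at B3LYP-D3(BJ)/def2-SVP in the gas phase and every barrier as measured from the reactant at its lowest located minimum.

Two of the other levels share one basis set, and the third changes both functional and basis set. I take them in that order, shifts before barriers.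

Going from B3LYP-D3(BJ)/def2-SVP to B3LYP/6-31G(d)//B3LYP-D3(BJ)/def2-SVP, in electronic energy in the gas phase, raises the barrier, counted from the reactant at its lowest located minimum, by 2.5 kcal/mol.

For the partner on that basis set, going from B3LYP-D3(BJ)/def2-SVP to B3LYP-D3(BJ)/6-31G(d)//B3LYP-D3(BJ)/def2-SVP, in electronic energy in the gas phase, raises the barrier, counted from the reactant at its lowest located minimum, by 3.9 kcal/mol.

And for the change of both functional and basis set, going from B3LYP-D3(BJ)/def2-SVP to PBE0-D3(BJ)/def2-TZVP//B3LYP-D3(BJ)/def2-SVP, in electronic energy in the gas phase, raises the barrier, counted from the reactant at its lowest located minimum, by 8.7 kcal/mol.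

Now the barriers themselves, with the geometry's own level at the head of the list. The starting point is a 26.9 kcal/mol barrier in electronic energy above the reactant at its lowest located minimum at B3LYP-D3(BJ)/def2-SVP in the gas phase. The first single point gives a 29.4 kcal/mol barrier in electronic energy above the reactant at its lowest located minimum at B3LYP/6-31G(d)//B3LYP-D3(BJ)/def2-SVP in the gas phase. Its partner on that basis set comes out with a 30.8 kcal/mol barrier in electronic energy above the reactant at its lowest located minimum at B3LYP-D3(BJ)/6-31G(d)//B3LYP-D3(BJ)/def2-SVP in the gas phase. The third single-point level gives a 35.6 kcal/mol barrier in electronic energy above the reactant at its lowest located minimum at PBE0-D3(BJ)/def2-TZVP//B3LYP-D3(BJ)/def2-SVP in the gas phase.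

Now the other end of the step, in the same order of levels. The geometry's own level has a reaction energy that comes to 20.2 kcal/mol in electronic energy between the separate, relaxed molecules of the two sides at B3LYP-D3(BJ)/def2-SVP in the gas phase. The first single point has a reaction energy that comes to 13.2 kcal/mol in electronic energy between the separate, relaxed molecules of the two sides at B3LYP/6-31G(d)//B3LYP-D3(BJ)/def2-SVP in the gas phase. Its partner on that basis set has a reaction energy that comes to 23.3 kcal/mol in electronic energy between the separate, relaxed molecules of the two sides at B3LYP-D3(BJ)/6-31G(d)//B3LYP-D3(BJ)/def2-SVP in the gas phase. The third single-point level has a reaction energy that comes to 28.6 kcal/mol in electronic energy between the separate, relaxed molecules of the two sides at PBE0-D3(BJ)/def2-TZVP//B3LYP-D3(BJ)/def2-SVP in the gas phase.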